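Notes to self on the methane loss from `CCC[O:3][CH2:8][CH3:7]`. The bonds that change as drawn: C8-C7 breaks, C8-H8 breaks, and C7-H8 forms. With labels the whole thing is `CCC[O:3][CH2:8][CH3:7]>>CCC[O+:3]=[CH-:8].[CH4:7]`.

Reading the structures. C8 is the carbon next to the ether oxygen O3; it carries H8 and the methyl carbon C7. The methyl group leaves C8 and takes H8 along from that very carbon, and the two end up joined to each other as methane, `C`. What remains is `CCC[O+:3]=[CH-:8]`, drawn with a plus on O3, a minus on C8 and a double bond between them, where the reactant has a single bond. The propyl chain on the other side of O3 is drawn the same on both sides of the arrow.

At the saddle point the reacting atoms C8, H8 and C7 form a ring of three atoms. The saddle point and the minima on both sides of it were optimised at B3LYP-D3(BJ)/def2-SVP, in the gas phase; every other level below is a single point on those structures.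

Questions for these notes: how high is the climb at the level of the optimisation? What do the other three levels give for it? By how many units does each one move the number, and in which direction?

Convention before any energy: what follows is electronic energy at B3LYP-D3(BJ)/def2-SVP in the gas phase wherever nothing else is named, with each barrier counted from the minimum at the reactant end of the path.

Barriers come next, one level after another. For this saddle point the calculation finds that, with the saddle point and the minima on both sides kept as optimised at B3LYP-D3(BJ)/def2-SVP, the barrier in electronic energy above the minimum at the reactant end of the path in the gas phase comes to 83.5 kcal/mol at B3LYP-D3(BJ)/def2-SVP, 83.4 kcal/mol at B3LYP/def2-SVP, 88.2 kcal/mol at M06-2X/def2-TZVP and 87.2 kcal/mol at ωB97M-V/def2-TZVP.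

Reaction energies next, same order. For the geometry's own level the calculation gives a reaction energy of 65.8 kcal/mol in electronic energy between the minima at the two ends of the path at B3LYP-D3(BJ)/def2-SVP in the gas phase. For the second level it gives a reaction energy of 64.4 kcal/mol in electronic energy between the minima at the two ends of the path at B3LYP/def2-SVP//B3LYP-D3(BJ)/def2-SVP in the gas phase. The third level yields a reaction energy of 65.2 kcal/mol in electronic energy between the minima at the two ends of the path at M06-2X/def2-TZVP//B3LYP-D3(BJ)/def2-SVP in the gas phase. The fourth yields a reaction energy of 62.9 kcal/mol in electronic energy between the minima at the two ends of the path at ωB97M-V/def2-TZVP//B3LYP-D3(BJ)/def2-SVP in the gas phase.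

Now the shifts of the barrier against the level of the optimisation, again in that order. In electronic energy in the gas phase, the change from B3LYP-D3(BJ)/def2-SVP to B3LYP/def2-SVP//B3LYP-D3(BJ)/def2-SVP moves the barrier, counted from the minimum at the reactant end of the path, by 0.1 kcal/mol, which counts as about the same. In electronic energy in the gas phase, the change from B3LYP-D3(BJ)/def2-SVP to M06-2X/def2-TZVP//B3LYP-D3(BJ)/def2-SVP raises the barrier, counted from the minimum at the reactant end of the path, by 4.7 kcal/mol. In electronic energy in the gas phase, the change from B3LYP-D3(BJ)/def2-SVP to ωB97M-V/def2-TZVP//B3LYP-D3(BJ)/def2-SVP raises the barrier, counted from the minimum at the reactant end of the path, by 3.7 kcal/mol.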